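`COC(=O)[C:3]1=[C:9](C(OC)OC)[CH2:7][S:8](=O)(=O)[CH2:4]1`

How far along its path does the saddle point lie when this ring gives off sulfur dioxide, and does this step go with the others of its class?

Start with C7-S8 and C4-S8, the two bonds that have to break, and with the three carbon-carbon bonds that change their order, C7-C9, C3-C4 and C9-C3; all five stand in the reaction as drawn: `COC(=O)[C:3]1=[C:9](C(OC)OC)[CH2:7][S:8](=O)(=O)[CH2:4]1>>COC(=O)[C:3]([C:9](C(OC)OC)=[CH2:7])=[CH2:4].O=[S:8]=O`. No new bond has to be made between atoms that were apart, so the list ends there.

The step drawn here, read from left to right, is a cheletropic loss of sulfur dioxide from a 3-sulfolene to a diene.

Now let us go through the structures slowly. The reactant `COC(=O)[C:3]1=[C:9](C(OC)OC)[CH2:7][S:8](=O)(=O)[CH2:4]1` holds a ring of five atoms: C3, C9, C7, S8 and C4. Go round it and you meet a double bond from C3 to C9, then a single bond from C9 to the methylene carbon C7, then one from C7 to the sulfur S8, then one from S8 to the methylene carbon C4, and finally one from C4 back to C3. The sulfur also bears two oxygen atoms, each doubly bonded to it, and both of them stay on it.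

Next, follow the changes one bond at a time. C7-S8 breaks. C4-S8 breaks. That frees S8 with its two oxygen atoms as `O=S=O`, and a chain of four carbons stays behind, running C4, C3, C9, C7. In that chain, C9-C3 drops to a single bond. C7-C9 rises to a double bond. C3-C4 rises to a double bond. The organic product is the diene `[CH2:4]=[C:3]([C:9](=[CH2:7])C(OC)OC)C(=O)OC`, with a methylene end at C4 and another at C7.

Then look at what the reacting atoms carry. C3 bears a methyl ester group, joined through its carbonyl carbon. C9 bears a dimethoxymethyl group, a carbon with one hydrogen and two methoxy groups. These two groups stay in place from reactant to diene. C4 and C7 each carry two hydrogens and nothing else beyond their bonds in the ring. C4 is the neighbour of the carbon with the ester group, and C7 is the neighbour of the carbon with the dimethoxymethyl group, so the two carbons that lose the sulfur differ as drawn.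

How far a bond has come means the share that it has made of its change in Wiberg bond order between the path's two ends; energies are electronic, at B3LYP-D3(BJ)/def2-SVP, in the gas phase, counted from the minimum at the reactant end of the path. The step has a barrier of 19.4 kcal/mol and a reaction energy of -6.3 kcal/mol. The saddle point in numbers: C7-S8 2.33 Å (bond order 0.33) and C4-S8 2.31 Å (bond order 0.34). On the mean the two breaking bonds have come 54% of their way at the saddle point; the 408 steps of its class computed alike show a median of 54%, eight of ten between 50% and 58%: this step lies inside that span. Cut in two at their median reaction energy, +1.1 kcal/mol, these steps stand so: the half with the lower reaction energies has its saddle points at a median of 54%, the other half at 55%: within a point of each other: in this class the two halves do not part; this step is of the half with the lower reaction energies. Three classes, computed alike and ordered by their median reaction energies, each with that median and, behind it, the median of how far the bonds have come at its saddle points: a retro-Diels-Alder loss of dinitrogen from the bicyclic adduct of an azine and an alkene, 196 steps: -35.2 kcal/mol, 39%; a six-electron ring closure of a dienylketene to a cyclohexa-2,4-dienone, 94 steps: -28.2 kcal/mol, 28%; this step's class, 408 steps: +1.1 kcal/mol, 54%. A next step of this step's class has 4 points to allow for around the class's median: eight of ten or more of its steps keep within that. Oxidised sulfur needs a larger basis than def2-SVP. On the same geometries the more reliable ωB97M-V/def2-TZVP gives this step a barrier of 33.3 kcal/mol and a reaction energy of +6.9 kcal/mol. In electronic energy the step is therefore uphill, not downhill. At ωB97M-V/def2-TZVP the median reaction energy for this step's class would be about +14 kcal/mol in place of +1.1 kcal/mol.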